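Notes to self on `C[CH:1]([C:6](=O)O)/[CH:5]=[CH:8]\[CH3:3]>>C/[CH:1]=[CH:5]/[CH:8]=[CH2:3].O=[CH:6]O`. Start with what the drawing shows. The reactant `C[CH:1]([C:6](=O)O)/[CH:5]=[CH:8]\[CH3:3]` is a carboxylic acid. C1 carries a methyl group, the carboxyl carbon C6 and the alkene carbon C5. C5 and C8 are the two ends of the cis double bond, and C8 carries the methyl carbon C3, one of whose hydrogens is H3. C6 bears a carbonyl oxygen and a hydroxyl group and nothing else apart from C1.

The products are the diene `[CH2:3]=[CH:8]/[CH:5]=[CH:1]/C` and formic acid `O=[CH:6]O`. Comparing the two sides gives the list of bonds. C6-H3 forms. C3-H3 breaks. C6-C1 breaks. In the carbon chain, C8-C3 rises to a double bond, C8-C5 drops to a single bond, and C5-C1 rises to a double bond. So the hydrogen leaves the methyl end of the chain and ends up on the carboxyl carbon, which itself leaves C1, while the double bond of the chain is redrawn into two. Going round the reacting atoms, H3, C3, C8, C5, C1 and C6, the transition state has a ring of six atoms.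

Questions to carry along the path. How high is the barrier? Where on the path does the transition state lie? How do C6-H3, C3-H3 and C6-C1 stand relative to one another there? Does the path have an intermediate stop or is it one sweep?

Conventions, once: what follows is electronic energy at B3LYP-D3(BJ)/def2-SVP in the gas phase wherever nothing else is named, with each barrier counted from the minimum at the reactant end of the path; and charges are IAO charges and bond orders are Wiberg bond orders in the IAO basis.

On the shape of the path, the path has a single stage. Now walk it from the reactant end, watching three things at each stop: the distance from H3 to C6, the hold of C3 on H3, and the link of the carboxyl carbon to C1. On the way up, at 26% of the stretch of the path in which the bonds change the electronic energy at B3LYP-D3(BJ)/def2-SVP in the gas phase is 40.4 kcal/mol above the minimum at the reactant end of the path, with C6-H3 at 1.78 Å (bond order 0.09), C3-H3 at 1.12 Å (0.85), C6-C1 at 1.93 Å (0.71).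

Next thing to look at is the top. In the calculation, the transition state lies at 50% of the stretch of the path in which the bonds change, and judged by how far the bond changes have come, the transition state is central. As for the three bonds at that point, C6-H3, C3-H3 and C6-C1 are about equally far along at the transition state. The halfway marks of the individual bonds are worth writing down as well: C6-C1 reaches half of its change at 46% of the stretch of the path in which the bonds change, C3-H3 reaches half of its change at 48% of that stretch, and C6-H3 reaches half of its change at 49% of that stretch.

Now the height. The climb along this path comes out as a barrier of 61.0 kcal/mol in electronic energy above the minimum at the reactant end of the path at B3LYP-D3(BJ)/def2-SVP in the gas phase. A single-point energy on the same geometries yields a barrier of 67.6 kcal/mol in electronic energy above the minimum at the reactant end of the path at ωB97M-V/def2-TZVP//B3LYP-D3(BJ)/def2-SVP in the gas phase.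

Last stop is the product end of the stretch, where the thing to check is where H3 sits between C3 and C6 and what remains between the carboxyl carbon and C1. The computed path shows that at 98% of the stretch of the path in which the bonds change the electronic energy at B3LYP-D3(BJ)/def2-SVP in the gas phase is 39.8 kcal/mol above the minimum at the reactant end of the path, with C6-H3 at 1.10 Å (bond order 0.84), C3-H3 at 1.88 Å (0.05), C6-C1 at 2.48 Å (0.06).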